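The reaction as drawn is `C[CH2:1][OH:3].C[C:4](c1cccc(C(F)(F)F)c1)=[O:5]>>C[CH:1]=[O:3].C[C@@H:4](c1cccc(C(F)(F)F)c1)[OH:5]`. C1 carries a methyl group, H1 and the hydroxyl group O3-H3. C4 carries a methyl group and an aryl ring with a trifluoromethyl group, and it is double bonded to O5. In the drawing, H1-C1 and O3-H3 break and H1-C4 and H3-O5 form, while C1-O3 rises to a double bond and C4-O5 drops to a single bond. As drawn, from left to right, this step is an uncatalysed transfer of two hydrogens from an alcohol to a carbonyl group.

How hard should that be? The forecaster reasoned that H1 and H3 would travel in one motion through one cyclic transition state. It thought that the old bonds would be largely broken while the new ones were only half formed. It reasoned that no metal would hold the two oxygens together, and it judged such a transfer to be among the most difficult neutral steps. The forecaster expected the trifluoromethyl group to make C4 more willing to accept H1. The forecaster expected the methyl group on C1 to stabilise the developing positive character there. It judged neither effect to be large.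

And the balance of the two sides? The forecaster reasoned that conjugation of the carbonyl with the ring would favour the ketone side. It thought that the secondary alcohol would be somewhat more stable than a primary one, and it expected the electron-poor ring to weaken the ketone's conjugation. The forecaster concluded that these effects would nearly cancel, and it expected the transfer to be uphill.

How high is the barrier? Here the level is ωB97M-V/def2-TZVP//B3LYP-D3(BJ)/def2-SVP in the gas phase, energies are told in electronic energy and a barrier is measured from the separated molecules, save where something else is named. The calculation finds a 30.9 kcal/mol barrier above the separated molecules, in electronic energy at ωB97M-V/def2-TZVP//B3LYP-D3(BJ)/def2-SVP in the gas phase. The blind forecast of 46.0 kcal/mol for the barrier in electronic energy above the separated molecules at ωB97M-V/def2-TZVP//B3LYP-D3(BJ)/def2-SVP in the gas phase was 15.1 kcal/mol too high.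

Which kind of energy is being quoted? The zero-point term gives a 27.6 kcal/mol barrier above the separated molecules, in electronic energy with zero-point energy at ωB97M-V/def2-TZVP//B3LYP-D3(BJ)/def2-SVP in the gas phase. Enthalpy comes next, with a 26.9 kcal/mol barrier above the separated molecules, in enthalpy at ωB97M-V/def2-TZVP//B3LYP-D3(BJ)/def2-SVP in the gas phase. Free energy opens with a 39.1 kcal/mol barrier above the separated molecules, in free energy (harmonic, 1 atm) at ωB97M-V/def2-TZVP//B3LYP-D3(BJ)/def2-SVP in the gas phase. The treatment of the low modes brings a 40.4 kcal/mol barrier above the separated molecules, in free energy (low modes after Grimme, 1 atm) at ωB97M-V/def2-TZVP//B3LYP-D3(BJ)/def2-SVP in the gas phase. The standard state of a free energy for dissolved species is a fixed concentration, the molar one, in place of a fixed pressure. On that footing comes a 37.2 kcal/mol barrier above the separated molecules, in free energy (harmonic, 1 M) at ωB97M-V/def2-TZVP//B3LYP-D3(BJ)/def2-SVP in the gas phase. The low-mode treatment on the same footing gives a 38.5 kcal/mol barrier above the separated molecules, in free energy (low modes after Grimme, 1 M) at ωB97M-V/def2-TZVP//B3LYP-D3(BJ)/def2-SVP in the gas phase.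

What do other levels give for the same structures? On the geometries optimised at B3LYP-D3(BJ)/def2-SVP, the saddle point's and those of the minima on both sides, the barrier in electronic energy above the separated molecules in the gas phase comes to 22.6 kcal/mol at B3LYP-D3(BJ)/def2-SVP, 31.8 kcal/mol at B3LYP/6-31G(d), 20.3 kcal/mol at PBE0-D3(BJ)/def2-SVP and 30.9 kcal/mol at ωB97M-V/def2-TZVP. Two further comparisons start from the geometry's own level. In electronic energy in the gas phase, the change from B3LYP-D3(BJ)/def2-SVP to B3LYP/6-31G(d)//B3LYP-D3(BJ)/def2-SVP raises the barrier, counted from the separated molecules, by 9.2 kcal/mol. Likewise, in electronic energy in the gas phase, the change from B3LYP-D3(BJ)/def2-SVP to PBE0-D3(BJ)/def2-SVP//B3LYP-D3(BJ)/def2-SVP lowers the barrier, counted from the separated molecules, by 2.3 kcal/mol.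

What does a continuum medium do to the barrier? At B3LYP-D3(BJ)/def2-SVP, in electronic energy, a conductor-like polarizable continuum model of acetonitrile in place of the gas phase raises the barrier, counted from the separated molecules, by 2.1 kcal/mol, and at B3LYP-D3(BJ)/def2-SVP, in electronic energy, the SMD (solvation model based on density) continuum model of acetonitrile in place of the gas phase raises the barrier, counted from the separated molecules, by 1.5 kcal/mol. Likewise, at B3LYP-D3(BJ)/def2-SVP, in electronic energy, a conductor-like polarizable continuum model of toluene in place of the gas phase raises the barrier, counted from the separated molecules, by 1.3 kcal/mol, and at B3LYP-D3(BJ)/def2-SVP, in electronic energy, the SMD (solvation model based on density) continuum model of toluene in place of the gas phase raises the barrier, counted from the separated molecules, by 1.1 kcal/mol.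

Where does the step lead? The path ends with a reaction energy of 3.6 kcal/mol between the minima at the two ends of the path, in electronic energy at ωB97M-V/def2-TZVP//B3LYP-D3(BJ)/def2-SVP in the gas phase. The geometry's own level has a reaction energy of 5.6 kcal/mol between the minima at the two ends of the path, in electronic energy at B3LYP-D3(BJ)/def2-SVP in the gas phase. The two sides show a reaction energy of 3.7 kcal/mol between the separate, relaxed molecules of the two sides, in electronic energy at ωB97M-V/def2-TZVP//B3LYP-D3(BJ)/def2-SVP in the gas phase. The blind forecast of 3.0 kcal/mol for the reaction energy in electronic energy between the separate, relaxed molecules of the two sides at ωB97M-V/def2-TZVP//B3LYP-D3(BJ)/def2-SVP in the gas phase was 0.7 kcal/mol too low, which counts as a hit.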